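Question: for the reaction `C/[N:3]=[CH:7]/[CH:4]=[C:1](/c1ccc(C(F)(F)F)cc1)[CH3:8]>>C[NH:3]/[CH:7]=[CH:4]\[C:1](c1ccc(C(F)(F)F)cc1)=[CH2:8]`, which bonds change, how high is the barrier, and where on the path does the transition state lie?

At the reactant end of the path stands `C/[N:3]=[CH:7]/[CH:4]=[C:1](\[CH3:8])c1ccc(C(F)(F)F)cc1`, with its atoms joined as drawn. N3 carries a methyl group and is double-bonded to C7. C7 is joined by a single bond to C4, and C4 by a double bond to C1. C1 bears a phenyl ring with a trifluoromethyl group opposite the point of attachment, and also the methyl carbon C8, which holds H8. Read along the chain, N3, C7, C4, C1 and C8 are five heavy atoms, with H8 on C8 and the nitrogen N3 at the other terminus.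

On the right of the arrow the former H8 sits on N3, which has single bonds to C7, to the former H8 and to its methyl group. C8 is a methylene end, double-bonded to C1. So the drawing asks for one new bond and one lost bond: H8-N3 forms and H8-C8 breaks. Along the chain the double bonds shift as well: C8-C1 rises to a double bond, C4-C7 rises to a double bond, C1-C4 drops to a single bond and C7-N3 drops to a single bond.

The step drawn here, read from left to right, is a [1,5] sigmatropic shift of hydrogen from a methyl group, cis to the imine carbon and facing the lone pair of nitrogen, to the nitrogen of a 1-azadiene, giving a dienamine.

Two conventions hold from here on. The setting, unless another is named: electronic energy, B3LYP-D3(BJ)/def2-SVP, the gas phase, with a barrier measured from the minimum at the reactant end of the path. Throughout, the bond orders are of Wiberg's kind, in the IAO basis.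

The atoms to watch along the path are H8, C8 and N3. At 8% of the stretch of the path in which the bonds change, the electronic energy at B3LYP-D3(BJ)/def2-SVP in the gas phase is 11.0 kcal/mol above the minimum at the reactant end of the path, with H8-N3 at 1.81 Å (bond order 0.08), H8-C8 at 1.10 Å (0.85).

How high is the barrier? The calculation gives a 24.4 kcal/mol barrier at B3LYP-D3(BJ)/def2-SVP in the gas phase, in electronic energy, above the minimum at the reactant end of the path. Beside it stands a 27.8 kcal/mol barrier at ωB97M-V/def2-TZVP//B3LYP-D3(BJ)/def2-SVP in the gas phase, in electronic energy, above the minimum at the reactant end of the path.

Where does the transition state lie? The transition state comes at 44% of the stretch of the path in which the bonds change.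

Is it early, central or late? Early or late is judged here by the bond orders: on average the two forming and breaking bonds have come 51% of their way at the transition state (early under 40%, late over 60%), which makes it central; the place on the way, in per cent of the stretch, is a second measure. The path runs in one stage.

Look once more at H8-N3 and H8-C8. At 73% of the stretch of the path in which the bonds change, the electronic energy at B3LYP-D3(BJ)/def2-SVP in the gas phase is 13.9 kcal/mol above the minimum at the reactant end of the path, with H8-N3 at 1.04 Å (bond order 0.78), H8-C8 at 1.77 Å (0.10).

At 73% of that stretch the path is not yet at its end: the energy there lies 11.6 kcal/mol above the minimum at the product end of the path. The calculation assigns the step a reaction energy of 2.3 kcal/mol at B3LYP-D3(BJ)/def2-SVP in the gas phase, in electronic energy, between the minima at the two ends of the path.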